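Bonds to make in `CC/[CH:3]=[N+:5](/C)[O-:2].COCC[C:9]#[CH:6]>>CC[C@H:3]1[N:5](C)[O:2][C:9](CCOC)=[CH:6]1`: C3-C6 and O2-C9, two new ones, with nothing to break outright. Go through the partners one at a time. `CC/[CH:3]=[N+:5](/C)[O-:2]` has C3 carrying an ethyl group and one hydrogen, doubly bonded to N5. N5 carries a methyl group and O2, with a formal plus charge on N5 and a formal minus charge on O2. `COCC[C:9]#[CH:6]` is a terminal alkyne: C6 carries the hydrogen, and C9 carries the chain of two methylene units ending in a methoxy group. C6-C9 is a triple bond on the left of the arrow and a double bond on the right, and C3-N5 drops to a single bond.

Now the right side, `CC[C@H:3]1[N:5](C)[O:2][C:9](CCOC)=[CH:6]1`. The drawn product holds a five-membered ring. Going round it: C3, N5, O2, C9, C6, and back to C3. O2 now stands between N5 and C9, and C6 between C9 and C3. Both formal charges are gone there. N5 keeps its methyl group, C3 keeps the ethyl group and is now a stereocentre, C9 keeps the chain, and C6 keeps its hydrogen. The one carbon-carbon double bond in the ring is C6-C9. The ethyl group, the methyl group and the chain take no part in the bond changes as drawn.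

The step drawn here, read from left to right, is a 1,3-dipolar cycloaddition of a nitrone to an alkyne.

Conventions for these notes, before any numbers. Unless something else is named, barriers are counted from the complex of the two partners and given in electronic energy, in the gas phase, at B3LYP-D3(BJ)/def2-SVP. By bond order is meant the Wiberg bond order in the IAO basis, by charge the IAO charge.

In the calculation, the atoms to watch are C3 with C6 and O2 with C9. The point at 24% of the stretch of the path in which the bonds change has an electronic energy at B3LYP-D3(BJ)/def2-SVP in the gas phase of 16.5 kcal/mol above the complex of the two partners, with 2.39 Å for C3-C6 (bond order 0.15), 2.34 Å for O2-C9 (0.14).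

Where does the transition state lie? 40% of the stretch of the path in which the bonds change lies before the transition state. Early or late, going by the bonds? Early or late is judged here by the bond orders: on average the two forming bonds have come 30% of their way at the transition state (early under 40%, late over 60%), which makes it early; the place on the way, in per cent of the stretch, is a second measure. How high does it stand? For the climb, the calculation gives a 19.1 kcal/mol barrier above the complex of the two partners, in electronic energy at B3LYP-D3(BJ)/def2-SVP in the gas phase, with a 20.1 kcal/mol barrier above the complex of the two partners, in electronic energy at ωB97M-V/def2-TZVP//B3LYP-D3(BJ)/def2-SVP in the gas phase alongside it. The path has a single stage.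

Now C3-C6 and O2-C9 again, the two bonds of the ring that the step closes. The point at 99% of the stretch of the path in which the bonds change has an electronic energy at B3LYP-D3(BJ)/def2-SVP in the gas phase of 27.0 kcal/mol below the complex of the two partners, with 1.56 Å for C3-C6 (bond order 0.97), 1.46 Å for O2-C9 (0.96). The point at 99% of that stretch is not the path's end: its energy stands 13.3 kcal/mol above the minimum at the product end of the path. For the step as a whole, the calculation has a -40.3 kcal/mol reaction energy between the minima at the two ends of the path, in electronic energy at B3LYP-D3(BJ)/def2-SVP in the gas phase.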